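Notes to self, reading the drawing first: `COc1ccc([C:1]#[N+:8][O-:6])cc1.FC(F)(F)[C:2]#[CH:4]>>COc1ccc(-[c:1]2[n:8][o:6][cH:4][c:2]2C(F)(F)F)cc1`. C1 carries the para-methoxyphenyl ring and is bonded to N8, and N8 is bonded to O6. On the other molecule, C2 carries the trifluoromethyl group and C4 carries the terminal hydrogen. Two bonds form: C1-C2 and O6-C4. In the product, the trifluoromethyl group stands on the ring carbon next to the one bearing the aryl ring. At the transition state, C1, N8, O6, C4 and C2 make up a ring of five atoms.

The step drawn here, read from left to right, is a 1,3-dipolar cycloaddition of a nitrile oxide to an alkyne.

From the structures one would expect the trifluoromethyl group to activate the alkyne and bring the barrier down. The forecaster reasoned that pairing C1 with C2 and O6 with C4 would be the less favoured orientation, and that contact between the trifluoromethyl group and the aryl-bearing carbon would push the barrier back up. The forecaster reasoned that two pi bonds would become two sigma bonds in a new ring, so the step should be strongly exothermic.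

Next question: how high is the saddle point? Unless the sentence names something else, read every energy as electronic energy at ωB97M-V/def2-TZVP on geometries from B3LYP-D3(BJ)/def2-SVP in the gas phase and every barrier as measured from the separated molecules. The calculation gives a barrier of 10.2 kcal/mol in electronic energy above the separated molecules at ωB97M-V/def2-TZVP//B3LYP-D3(BJ)/def2-SVP in the gas phase. The blind forecast of 14.0 kcal/mol for the barrier in electronic energy above the separated molecules at ωB97M-V/def2-TZVP//B3LYP-D3(BJ)/def2-SVP in the gas phase lies 3.8 kcal/mol over the calculated value.

That is one number out of several for the same saddle point, so I go through the kinds of energy one at a time. Zero-point energy comes first, with a barrier of 10.8 kcal/mol in electronic energy with zero-point energy above the separated molecules at ωB97M-V/def2-TZVP//B3LYP-D3(BJ)/def2-SVP in the gas phase. The enthalpy of activation is the heat content of the saddle point minus that of the starting molecules: electronic energy plus zero-point and thermal energy plus the pressure-volume term. For this step, enthalpy comes out as a barrier of 10.5 kcal/mol in enthalpy above the separated molecules at ωB97M-V/def2-TZVP//B3LYP-D3(BJ)/def2-SVP in the gas phase. Moving to free energy, the harmonic treatment yields a barrier of 22.4 kcal/mol in free energy (harmonic, 1 atm) above the separated molecules at ωB97M-V/def2-TZVP//B3LYP-D3(BJ)/def2-SVP in the gas phase. Treating the low modes after Grimme yields a barrier of 23.7 kcal/mol in free energy (low modes after Grimme, 1 atm) above the separated molecules at ωB97M-V/def2-TZVP//B3LYP-D3(BJ)/def2-SVP in the gas phase. Changing the standard state brings a barrier of 20.5 kcal/mol in free energy (harmonic, 1 M) above the separated molecules at ωB97M-V/def2-TZVP//B3LYP-D3(BJ)/def2-SVP in the gas phase and, with the Grimme treatment, a barrier of 21.8 kcal/mol in free energy (low modes after Grimme, 1 M) above the separated molecules at ωB97M-V/def2-TZVP//B3LYP-D3(BJ)/def2-SVP in the gas phase.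

Now the starting point of the count. The two partners can also sit together as a complex, the minimum at the reactant end of the path. Counted from there, the saddle point has a barrier of 16.0 kcal/mol in electronic energy above the complex of the two partners at ωB97M-V/def2-TZVP//B3LYP-D3(BJ)/def2-SVP in the gas phase. The same minimum as zero gives a barrier of 15.0 kcal/mol in enthalpy above the complex of the two partners at ωB97M-V/def2-TZVP//B3LYP-D3(BJ)/def2-SVP in the gas phase. Free energy from that zero comes to a barrier of 18.3 kcal/mol in free energy (harmonic, 1 atm) above the complex of the two partners at ωB97M-V/def2-TZVP//B3LYP-D3(BJ)/def2-SVP in the gas phase.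

Last, where the step leads. The path has a reaction energy of -82.6 kcal/mol in electronic energy between the minima at the two ends of the path at ωB97M-V/def2-TZVP//B3LYP-D3(BJ)/def2-SVP in the gas phase. The path also has a reaction energy of -77.7 kcal/mol in electronic energy between the minima at the two ends of the path at B3LYP-D3(BJ)/def2-SVP in the gas phase. The step shows a reaction energy of -88.4 kcal/mol in electronic energy between the separate, relaxed molecules of the two sides at ωB97M-V/def2-TZVP//B3LYP-D3(BJ)/def2-SVP in the gas phase. The blind forecast of -72.0 kcal/mol for the reaction energy in electronic energy between the separate, relaxed molecules of the two sides at ωB97M-V/def2-TZVP//B3LYP-D3(BJ)/def2-SVP in the gas phase lies 16.4 kcal/mol over the calculated value.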